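The reactant `c1n[c:4]([NH2:7])[cH:1][nH:3]1` is a five-membered ring of three carbons and two nitrogens. C4 carries the amino group through N7 and is bonded in the ring to C1 and to an unlabelled ring nitrogen. C1 bears one hydrogen and is bonded to N3, the ring nitrogen that carries a hydrogen. The remaining ring carbon lies between N3 and the unlabelled nitrogen. In the product `[CH-]([N+]#[C:4][NH2:7])[NH+:3]=[CH-:1]` no ring is left. C4-C1 breaks, and the five former ring atoms make an open chain with C1 at one end and C4 at the other. As drawn, C1 is a terminal carbon with a negative formal charge, doubly bonded to a positively charged N3. The carbon next to N3 is also drawn with a negative charge. C4 is drawn triply bonded to a positively charged nitrogen and still holds the amino group through N7. At the saddle point the reacting atoms form a ring of five atoms.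

One ring bond is given up and four formal charges appear in the drawing. How high is the saddle point above the ring, and how high does the open chain lie? How does each number move when another level is applied to the same structures? The saddle point and the minima on both sides of it were optimised at one level, and every other level is a single point on those structures. For the energies, barriers are counted from the minimum at the reactant end of the path; unless something else is named they are given in electronic energy, in the gas phase, at B3LYP-D3(BJ)/def2-SVP.

At the level of the optimisation the calculation gives a 97.2 kcal/mol barrier in electronic energy above the minimum at the reactant end of the path at B3LYP-D3(BJ)/def2-SVP in the gas phase. For the open chain it gives a reaction energy in electronic energy between the minima at the two ends of the path at B3LYP-D3(BJ)/def2-SVP in the gas phase that comes to 92.2 kcal/mol.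

The next level keeps the basis set and leaves out the dispersion term. Here the calculation gives a 97.5 kcal/mol barrier in electronic energy above the minimum at the reactant end of the path at B3LYP/def2-SVP//B3LYP-D3(BJ)/def2-SVP in the gas phase. As for the shift, set against B3LYP-D3(BJ)/def2-SVP, B3LYP/def2-SVP//B3LYP-D3(BJ)/def2-SVP moves the barrier, counted from the minimum at the reactant end of the path, by 0.4 kcal/mol, which counts as about the same, both in electronic energy in the gas phase. For the open chain the calculation gives a reaction energy in electronic energy between the minima at the two ends of the path at B3LYP/def2-SVP//B3LYP-D3(BJ)/def2-SVP in the gas phase that comes to 92.0 kcal/mol.

The third level differs in both functional and basis set. Here the calculation gives a 100.0 kcal/mol barrier in electronic energy above the minimum at the reactant end of the path at ωB97M-V/def2-TZVP//B3LYP-D3(BJ)/def2-SVP in the gas phase. For the open chain it gives a reaction energy in electronic energy between the minima at the two ends of the path at ωB97M-V/def2-TZVP//B3LYP-D3(BJ)/def2-SVP in the gas phase that comes to 96.3 kcal/mol. As for the shift in the barrier, set against B3LYP-D3(BJ)/def2-SVP, ωB97M-V/def2-TZVP//B3LYP-D3(BJ)/def2-SVP raises the barrier, counted from the minimum at the reactant end of the path, by 2.9 kcal/mol, both in electronic energy in the gas phase.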